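Student: when someone quotes "the barrier" for this cycloaddition, which number do they mean?

Tutor: Let us start from the drawing, `C=C[C:7]([CH:4]=[CH2:9])=[O:3].C[C:6]1=[CH:5]C1>>C=C[C:7]1=[CH:4][CH2:9][C@@H:5]2C[C@:6]2(C)[O:3]1`. In `C=C[C:7](=[O:3])[CH:4]=[CH2:9]` the carbonyl carbon C7 carries the oxygen O3 and two vinyl groups. One of them, C4 and C9, takes part, and the second vinyl group stays on C7 untouched. In `C[C:6]1=[CH:5]C1` the ring double bond joins C6, which bears a methyl group, to C5, which bears only hydrogen. C9-C5 forms and O3-C6 forms. C9-C4, C7-O3 and C5-C6 each drop to a single bond, while C4-C7 rises to a double bond. The product `C=CC1=CC[C@@H]2C[C@]2(C)O1` keeps the three-membered ring, now joined to a new ring that holds the oxygen.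

What would one say with only these structures in hand? The forecaster reasoned that the small ring pushes up the energy of its double bond. It reasoned that part of this is given back once that bond becomes single. The barrier should then lie below that of an ordinary alkene with the same partner, and the reaction should release more energy than a standard cycloaddition.

Now we need a convention: what follows is electronic energy at ωB97M-V/def2-TZVP on geometries from B3LYP-D3(BJ)/def2-SVP in the gas phase wherever nothing else is named, with each barrier counted from the separated molecules. In that convention the saddle point, exo and with its reacting atoms in a ring of six, stands at a barrier of 14.2 kcal/mol in electronic energy above the separated molecules at ωB97M-V/def2-TZVP//B3LYP-D3(BJ)/def2-SVP in the gas phase. The blind forecast of 13.0 kcal/mol for the barrier in electronic energy above the separated molecules at ωB97M-V/def2-TZVP//B3LYP-D3(BJ)/def2-SVP in the gas phase came out 1.2 kcal/mol too low, which counts as a hit. Concerning the energy of the whole step, the blind forecast of -47.0 kcal/mol for the reaction energy in electronic energy between the separate, relaxed molecules of the two sides at ωB97M-V/def2-TZVP//B3LYP-D3(BJ)/def2-SVP in the gas phase came out 9.1 kcal/mol too high.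

That is one answer to your question. The starting point of the count can be another one. The two partners form a complex on their way, and from that zero the calculation finds a barrier of 19.0 kcal/mol in electronic energy above the complex of the two partners at ωB97M-V/def2-TZVP//B3LYP-D3(BJ)/def2-SVP in the gas phase. At the level of the geometries, counted from the complex of the two partners the barrier in electronic energy at B3LYP-D3(BJ)/def2-SVP in the gas phase is 6.7 kcal/mol higher than counted from the separated molecules. One caution: in a basis of this size each partner borrows the other's basis functions once the two are close, which lowers the complex and the transition state by a few kcal/mol against the separated molecules (basis-set superposition).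

Next comes the level of theory, with the geometries left untouched: with the saddle point and the minima on both sides kept as optimised at B3LYP-D3(BJ)/def2-SVP, the barrier in electronic energy above the separated molecules in the gas phase comes to 7.5 kcal/mol at B3LYP-D3(BJ)/def2-SVP, 7.2 kcal/mol at B3LYP-D3(BJ)/6-31G(d), 11.4 kcal/mol at M06-2X/6-31G(d), 11.6 kcal/mol at ωB97M-V/def2-SVP and 14.2 kcal/mol at ωB97M-V/def2-TZVP. Seen as a shift, set against B3LYP-D3(BJ)/def2-SVP, M06-2X/6-31G(d)//B3LYP-D3(BJ)/def2-SVP raises the barrier, counted from the separated molecules, by 3.9 kcal/mol, both in electronic energy in the gas phase. Changing only the functional within the geometry's own basis set, set against B3LYP-D3(BJ)/def2-SVP, ωB97M-V/def2-SVP//B3LYP-D3(BJ)/def2-SVP raises the barrier, counted from the separated molecules, by 4.1 kcal/mol, both in electronic energy in the gas phase.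

The medium is the remaining setting. For acetonitrile, going from the gas phase to the SMD (solvation model based on density) continuum model of acetonitrile at B3LYP-D3(BJ)/def2-SVP, in electronic energy, raises the barrier, counted from the separated molecules, by 1.9 kcal/mol. For toluene, going from the gas phase to a conductor-like polarizable continuum model of toluene at B3LYP-D3(BJ)/def2-SVP, in electronic energy, moves the barrier, counted from the separated molecules, by 0.8 kcal/mol, which counts as about the same.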